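How does the sulfur of this sulfide end up on the bromoketone, and what does the path look like on the way?

Let us take it slowly and begin with the drawing: `C[S:4]Cc1c(F)c(F)c(F)c(F)c1F.CC(=O)[CH2:3][Br:2]>>CC(=O)[CH2:3][S@+:4](C)Cc1c(F)c(F)c(F)c(F)c1F.[Br-:2]`. Look at S4 on the left. It carries a methyl group and a methylene group, and that methylene leads to a benzene ring with five fluorines. Now look at C3. It is a methylene carbon holding Br2, and its other neighbour is the carbonyl carbon of the ketone. Both molecules are neutral as drawn. On the right, S4 holds three carbons and a formal positive charge, and the bromide stands alone with a negative charge. So S4-C3 forms and C3-Br2 breaks, and no other bond changes.

The step drawn here, read from left to right, is a bimolecular alkylation of a sulfide by an alkyl halide to a sulfonium salt.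

From the structures alone, the forecaster reasoned that the fluorinated ring would draw electron density away from the sulfur and make it a weaker nucleophile. It reasoned that the carbonyl next to C3 should activate that carbon for attack. The forecaster judged that these two effects would offset each other in the height of the barrier. The forecaster expected a single transition state with no intermediate, so that the path would run in one stage. The forecaster reasoned that a neutral and weak nucleophile should give a central transition state, and that the two bonds would change together.

Now we walk the path from the reactant end. Unless something else is named, an energy here is an electronic energy at B3LYP-D3(BJ)/ma-def2-SVP (with p functions on hydrogen) in a conductor-like polarizable continuum model of acetonitrile, and a barrier is counted from the complex of the two partners; the geometries were optimised in that medium too. By bond order is meant the Wiberg bond order in the IAO basis. Keep your eye on C3 and its two neighbours, S4 and Br2: at 2% of the stretch of the path in which the bonds change the electronic energy at B3LYP-D3(BJ)/ma-def2-SVP (with p functions on hydrogen) in a conductor-like polarizable continuum model of acetonitrile is 4.3 kcal/mol above the complex of the two partners, with S4-C3 at 2.91 Å (bond order 0.05), C3-Br2 at 2.05 Å (0.88). The blind forecast that the path would run in one stage holds: the path has a single stage.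

Where does the transition state lie? The transition state comes at 51% of the stretch of the path in which the bonds change. The blind forecast that the transition state would be central holds: the two forming and breaking bonds have made 52% of their change in bond order at the transition state, on average: by that measure (under 40% early, over 60% late) it is central; where it lies on the way, in per cent of the stretch, is another measure. As for the sequence of the two bonds, the blind forecast that the two bonds would change together along the path is left without a verdict here.

How high does the path climb to that point? The calculation arrives at a barrier in electronic energy above the complex of the two partners at ωB97M-V/def2-TZVP//B3LYP-D3(BJ)/ma-def2-SVP (with p functions on hydrogen) in a conductor-like polarizable continuum model of acetonitrile that comes to 22.3 kcal/mol. Beside it stands a barrier in electronic energy above the complex of the two partners at B3LYP-D3(BJ)/ma-def2-SVP (with p functions on hydrogen) in a conductor-like polarizable continuum model of acetonitrile that comes to 15.5 kcal/mol. The blind forecast of 15.0 kcal/mol for the barrier in electronic energy above the complex of the two partners at B3LYP-D3(BJ)/ma-def2-SVP (with p functions on hydrogen) in a conductor-like polarizable continuum model of acetonitrile was 0.5 kcal/mol too low, which counts as a hit.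

Beyond the transition state, look again at S4 and Br2 around C3: at 96% of the stretch of the path in which the bonds change the electronic energy at B3LYP-D3(BJ)/ma-def2-SVP (with p functions on hydrogen) in a conductor-like polarizable continuum model of acetonitrile is 5.2 kcal/mol above the complex of the two partners, with S4-C3 at 1.93 Å (bond order 0.87), C3-Br2 at 2.98 Å (0.05). At 96% of that stretch the path is not yet at its end: the energy there lies 9.1 kcal/mol above the minimum at the product end of the path. The step has a reaction energy of -3.9 kcal/mol in electronic energy between the minima at the two ends of the path at B3LYP-D3(BJ)/ma-def2-SVP (with p functions on hydrogen) in a conductor-like polarizable continuum model of acetonitrile.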